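`COc1ccccc1[C@@H:2]([CH3:7])[O:1][CH:9]=[O:3]`

Four groups sit on C2 in `COc1ccccc1[C@@H:2]([CH3:7])[O:1][CH:9]=[O:3]>>COc1ccccc1[CH:2]=[CH2:7].[O:1]=[CH:9][OH:3]`: a hydrogen, the methyl carbon C7, the oxygen O1 of a formate ester, and a benzene ring that carries a methoxy group on the ring carbon next to the point of attachment. As drawn, from left to right, this step is an ester pyrolysis (syn elimination of an acid from a carboxylic or carbonic ester). The reactant is the formate ester of a secondary benzylic alcohol, and C2 is its one stereocentre. C7 carries three hydrogens, one of them named H7, and it is the one carbon next to C2 that bears any hydrogen: the ring carbon on the other side of C2 bears none. The formate unit joins O1 to C9; C9 bears a hydrogen of its own and a double bond to O3, and O3 has no other partner. The methoxy group and the benzene ring carry no labels and stand outside the bonds that change. Six atoms take part: H7, C7, C2, O1, C9 and O3. The H7-C7 bond breaks and the C2-O1 bond breaks, and one new bond, H7-O3, forms. C7-C2 rises to a double bond, O1-C9 rises to a double bond, and C9-O3 drops to a single bond. At the saddle point these atoms form a ring of six, running from C7 through H7, O3, C9 and O1 to C2 and back to C7. The products are ortho-methoxystyrene, in which C2 is no longer a stereocentre, and formic acid, in which O1 is the carbonyl oxygen and O3 bears the former H7. Barriers from the reactant at its lowest located minimum, in electronic energy, in the gas phase, on geometries optimised at B3LYP-D3(BJ)/def2-SVP. Between B3LYP/def2-SVP and B3LYP-D3(BJ)/def2-SVP this step's barrier moves by -0.8 kcal/mol: from 43.8 kcal/mol to 43.0 kcal/mol. That move has a median of -0.2 kcal/mol in its class (95 steps computed alike) and runs from -1.1 kcal/mol to +0.7 kcal/mol in eight of ten: this step lies inside that span. Between B3LYP/def2-SVP and B3LYP-D3(BJ)/def2-SVP the class's median move is small, -0.2 kcal/mol: on a next step of this class computed alike it is the allowance that counts: 0.9 kcal/mol around the barrier at B3LYP/def2-SVP with the median added, as in eight of ten or more of these steps. This step's own sum, 43.6 kcal/mol, misses its barrier at B3LYP-D3(BJ)/def2-SVP by 0.6 kcal/mol: within the allowance; without the median added the miss is 0.8 kcal/mol; this step is one of the 95 steps counted.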